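How high is the barrier for this acetyl group to move between the two oxygens, and which number should I quote?

Let us begin with the drawing: `CC[C:4](=[O:8])/[C:6](OC(C)=O)=[C:5](/C)[O:9][C:3](C)=O>>CC/[C:4]([O:8][C:3](C)=O)=[C:6](\OC(C)=O)[C:5](C)=[O:9]`. C3 is the carbonyl carbon of an acetyl group, and it sits on O9. O9 in turn sits on C5, which also carries a methyl group. At the other end of the chain stands C4, which carries an ethyl group and the ketone oxygen O8. Between them lies C6, with an acetoxy group of its own.

The step drawn here, read from left to right, is a 1,5-shift of an acyl group between the two oxygens of an enol ester of a 1,3-dicarbonyl compound.

Reading the two sides against each other, the new bond O8-C3 forms and O9-C3 breaks. C4-C6 rises to a double bond and C5-O9 rises to a double bond, while O8-C4 drops to a single bond and C6-C5 drops to a single bond.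

Before any calculation, what might one say? The forecaster reasoned that a tetrahedral center at C3 would cost the acetyl carbonyl its conjugation. It also reasoned that O8 would be a weak nucleophile with no base or catalyst present. The forecaster argued that the chain would be preorganized and that the conjugated backbone could spread charge. It expected the acetoxy group on C6 to ease the climb slightly through extra donation. For the overall energy, the forecaster judged that the two swaps would nearly balance: the ketone moving to the methyl-bearing carbon, the enol ester moving to the ethyl-bearing one. It expected a step close to thermoneutral and very slightly downhill.

Now to the numbers, and one saddle point can be quoted in several ways. Energies are given in electronic energy at ωB97M-V/def2-TZVP//B3LYP-D3(BJ)/def2-SVP in the gas phase, unless something else is named, and a barrier is counted from the reactant at its lowest located minimum. On that footing, the calculation places the saddle point at a 15.8 kcal/mol barrier in electronic energy above the reactant at its lowest located minimum at ωB97M-V/def2-TZVP//B3LYP-D3(BJ)/def2-SVP in the gas phase. The blind forecast of 31.0 kcal/mol for the barrier in electronic energy above the reactant at its lowest located minimum at ωB97M-V/def2-TZVP//B3LYP-D3(BJ)/def2-SVP in the gas phase lies 15.2 kcal/mol over the calculated value.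

Now we move through the kinds of energy. The zero-point correction brings us to a 15.6 kcal/mol barrier in electronic energy with zero-point energy above the reactant at its lowest located minimum at ωB97M-V/def2-TZVP//B3LYP-D3(BJ)/def2-SVP in the gas phase. Enthalpy comes next, with a 15.0 kcal/mol barrier in enthalpy above the reactant at its lowest located minimum at ωB97M-V/def2-TZVP//B3LYP-D3(BJ)/def2-SVP in the gas phase.

The free energy of activation is the difference in free energy between the transition state and the reactant, the quantity that enters the rate constant. Here the computed value is a 17.0 kcal/mol barrier in free energy (harmonic, 1 atm) above the reactant at its lowest located minimum at ωB97M-V/def2-TZVP//B3LYP-D3(BJ)/def2-SVP in the gas phase. The treatment of the low modes then gives a 16.6 kcal/mol barrier in free energy (low modes after Grimme, 1 atm) above the reactant at its lowest located minimum at ωB97M-V/def2-TZVP//B3LYP-D3(BJ)/def2-SVP in the gas phase. Last comes the standard state, with a 17.0 kcal/mol barrier in free energy (harmonic, 1 M) above the reactant at its lowest located minimum at ωB97M-V/def2-TZVP//B3LYP-D3(BJ)/def2-SVP in the gas phase for the harmonic count and a 16.6 kcal/mol barrier in free energy (low modes after Grimme, 1 M) above the reactant at its lowest located minimum at ωB97M-V/def2-TZVP//B3LYP-D3(BJ)/def2-SVP in the gas phase for the Grimme count.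

So far every count began at the reactant's lowest minimum. The path itself begins at a minimum of its own, and that zero gives a 14.6 kcal/mol barrier in electronic energy above the minimum at the reactant end of the path at ωB97M-V/def2-TZVP//B3LYP-D3(BJ)/def2-SVP in the gas phase.

Finally, where does the step lead? The smaller basis gives a reaction energy in electronic energy between the minima at the two ends of the path at B3LYP-D3(BJ)/def2-SVP in the gas phase that comes to -0.9 kcal/mol. The path's ends show a reaction energy in electronic energy between the minima at the two ends of the path at ωB97M-V/def2-TZVP//B3LYP-D3(BJ)/def2-SVP in the gas phase that comes to -0.8 kcal/mol. The separate molecules give a reaction energy in electronic energy between the separate, relaxed molecules of the two sides at ωB97M-V/def2-TZVP//B3LYP-D3(BJ)/def2-SVP in the gas phase that comes to 0.3 kcal/mol. The blind forecast of -0.5 kcal/mol for the reaction energy in electronic energy between the separate, relaxed molecules of the two sides at ωB97M-V/def2-TZVP//B3LYP-D3(BJ)/def2-SVP in the gas phase lies 0.8 kcal/mol under the calculated value and counts as a hit.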